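I start with the drawing. The propyl member is drawn as `CCC/[CH:9]=[CH:7]/[CH2:5][B:8](Cl)Cl>>CCC[C@H:9]([CH:7]=[CH2:5])[B:8](Cl)Cl`. The cyanomethyl member starts from `N#CC/[CH:9]=[CH:7]/[CH2:5][B:8](Cl)Cl` and ends at `[CH2:5]=[CH:7][C@@H:9](CC#N)[B:8](Cl)Cl`. In both, B8 carries two chlorines and sits on C5. C5 is a methylene joined to C7. C7 is double-bonded to C9. C9 carries the group that varies. I commit to the bookkeeping. B8-C9 forms and B8-C5 breaks. C7-C9 drops to a single bond and C5-C7 rises to a double bond. The boron ends on C9, and the three-carbon unit ends with a terminal alkene.

What is changed? One group, on C9. It is propyl in one member and cyanomethyl in the other. C9 gains a bond, and the change sits directly on that atom. Both groups reach C9 through a methylene. In the cyanomethyl member the cyano group stands on that methylene.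

Now what one would expect from the structures. The forecaster reasoned that the propyl group would make the alkene at C9 slightly richer in electrons. It reasoned that this would help the pi system reach toward the boron. The forecaster argued that the cyano group would pull electron density from C9 through its methylene. That pull should weaken the alkene's donation to boron. The forecaster expected the propyl member to have the lower barrier. It judged the size of the gap by the saturated spacer that the effect would have to cross.

Energies are given in electronic energy at ωB97M-V/def2-TZVP//B3LYP-D3(BJ)/def2-SVP in the gas phase and a barrier is counted from the reactant at its lowest located minimum, unless something else is named. The blind forecast that the propyl member would have the lower barrier holds: the barrier in electronic energy above the reactant at its lowest located minimum at ωB97M-V/def2-TZVP//B3LYP-D3(BJ)/def2-SVP in the gas phase for the propyl member, 20.7 kcal/mol, is lower than that for the cyanomethyl member, 22.5 kcal/mol. On the size of the gap, the blind forecast of 1.5 kcal/mol for the gap by which the propyl member would lie below the other, both barriers taken in electronic energy above the reactant at its lowest located minimum at ωB97M-V/def2-TZVP//B3LYP-D3(BJ)/def2-SVP in the gas phase, came out 0.3 kcal/mol too small, which counts as a hit. The barrier in electronic energy above the reactant at its lowest located minimum at ωB97M-V/def2-TZVP//B3LYP-D3(BJ)/def2-SVP in the gas phase of the propyl member lies 1.8 kcal/mol below that of the cyanomethyl member.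

Now I look at each transition state. The bond orders are of Wiberg's kind, in the IAO basis, at B3LYP-D3(BJ)/def2-SVP. The change sits on C9. The next bond to ask about is B8-C9. B8-C9 at the transition state of the propyl member, 1.74 Å, is shorter than that bond at the transition state of the cyanomethyl member, 1.79 Å. Then the bond that breaks. B8-C5 at the transition state of the cyanomethyl member, 1.80 Å, is shorter than that bond at the transition state of the propyl member, 1.87 Å.

I set the two bonds of each member side by side. B8-C5 at the transition state of the propyl member, 1.87 Å, is longer than B8-C9, 1.74 Å. B8-C9 at the transition state of the cyanomethyl member, 1.79 Å, and B8-C5, 1.80 Å, are about the same. How far has each bond come? At the transition state of the propyl member, B8-C5 is less advanced than B8-C9, and at the transition state of the cyanomethyl member, B8-C5 is less advanced than B8-C9. The transition state is central in both members, and the two members are about the same in the mean share of their change in bond order that the two forming and breaking bonds have made and the synchronicity, all at the transition state.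

Where does the step end? The reaction energy in electronic energy between the reactant and the product, each at its lowest located minimum at ωB97M-V/def2-TZVP//B3LYP-D3(BJ)/def2-SVP in the gas phase for the cyanomethyl member, 2.2 kcal/mol, and that for the propyl member, 2.0 kcal/mol, are about the same. The barrier in electronic energy above the reactant at its lowest located minimum at B3LYP-D3(BJ)/def2-SVP in the gas phase for the cyanomethyl member, 24.7 kcal/mol, is higher than that for the propyl member, 23.0 kcal/mol.

And the barrier against the B8-C5 distance at the transition state?

In this pair the lower barrier in electronic energy above the reactant at its lowest located minimum at ωB97M-V/def2-TZVP//B3LYP-D3(BJ)/def2-SVP in the gas phase goes with the longer B8-C5 distance at the transition state.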